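`CC(=O)[C:6]#[N+:5][O-:7].N#C[C:2]1=[CH:3]CCC1=O`

The ring of five atoms in which the bonds change runs C6, N5, O7, C2, C3 and back to C6; three of these atoms come from one molecule and two from the other. The three-atom unit belongs to `CC(=O)[C:6]#[N+:5][O-:7]`, a nitrile oxide. In it C6 is joined to N5 by a triple bond and N5 to O7 by a single bond, with a formal positive charge on N5 and a formal negative charge on O7. The one substituent on this unit is an acetyl group, attached to C6 through its carbonyl carbon. The two-atom unit is the ring double bond C3-C2 of `N#C[C:2]1=[CH:3]CCC1=O`, a cyclic ketone with five ring atoms. C2 stands directly beside the ring carbonyl carbon and bears a cyano group. C3 bears one hydrogen, and two methylene groups in sequence lead from it round to the carbonyl carbon.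

In the drawn step, C6-C3 forms and O7-C2 forms, C6-N5 drops to a double bond, and C3-C2 drops to a single bond. The product, `CC(=O)[C:6]1=[N:5][O:7][C@:2]2(C#N)C(=O)CC[C@H:3]12`, is a fused bicycle with no formal charges: the ring of C6, N5, O7, C2 and C3 shares the edge between C2 and C3 with the original carbocycle. The acetyl group stays on C6, which is now a ring atom. The cyano group stays on C2, which now carries four non-hydrogen neighbours: O7, C3, the cyano carbon and the carbonyl carbon. The ketone remains in the carbocycle beside C2, and C3 keeps its hydrogen at the other ring junction.

A card of this reaction's class is counted over 31 reactions that we have computed ourselves, each with a path that joins its two ends; each is, as drawn, a 1,3-dipolar cycloaddition of a nitrile oxide to an alkene; all of them pair a nitrile oxide with a cyclic enone, come from parent structures in which the group on the nitrile oxide's carbon and the group on the double-bond carbon beside the carbonyl carbon of the cyclopentenone are varied, and have 13 to 17 non-hydrogen atoms in all. Energies are electronic energies at ωB97M-V/def2-TZVP//B3LYP-D3(BJ)/def2-SVP in the gas phase; a barrier counts from the separated molecules. The card's median barrier is 11.9 kcal/mol, and eight of ten of its barriers lie between 7.8 kcal/mol and 14.8 kcal/mol. The card's test on itself: each member is left out in turn and given the median of the others; the mean absolute error is 2.2 kcal/mol, and 58% of the estimates lie within two kcal/mol. This reaction's own estimate, made without it, is 11.9 kcal/mol. Its calculated barrier is 10.5 kcal/mol. That lies inside the span of the card's middle eight tenths. The estimate came out 1.4 kcal/mol too high, a miss smaller than the card's mean error of 2.2 kcal/mol. At the saddle point, C6-C3 measures 2.10 Å to 2.29 Å in eight of ten of the card's reactions, 2.20 Å by the card's estimate and 2.07 Å in the calculation; O7-C2 measures 2.11 Å to 2.58 Å in eight of ten of the card's reactions, 2.36 Å by the card's estimate and 2.58 Å in the calculation. The saddle point is early, judged by how far the bond changes have come.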